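Look at the reaction as drawn with me, `c1cc[c:9]2[c:2](c1)[C@H:3](c1ncco1)[CH2:7]2>>c1cc[c:9](=[CH2:7])/[c:2](=[CH:3]/c2ncco2)c1`, and begin with the groups on the labelled atoms. As drawn, from left to right, this step is an electrocyclic ring opening of a cyclobutene.

What do you see on the left? You see a benzene ring with a four-membered ring fused to it, and a single substituent on the four-membered ring. Read round that ring and you meet C9, C2, C3 and C7. C9 and C2 are also neighbours in the benzene ring, and the bond between them belongs to both rings. The four unlabelled carbons of the benzene ring each bear a hydrogen.

What sits on C3? It bears one hydrogen and an oxazole ring, joined through the carbon that stands between the nitrogen and the oxygen of that ring. C3 has four different neighbours, and the drawing gives it a definite configuration. And C7? It bears two hydrogens and no other group, beside its ring bonds to C3 and C9: C7 is a methylene carbon. The bond between them therefore joins a carbon with the oxazole ring to a carbon with hydrogens alone.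

Which bonds change? One bond breaks, and that is C7-C3. C7-C9 rises to a double bond. C2-C3 rises to a double bond. C2-C9 drops to a single bond.

And what is new on the right? The four-membered ring is gone, and the six-membered ring carries two exocyclic double bonds on neighbouring carbons. C9 bears the methylene end C7, and C2 bears C3, which keeps its hydrogen and its oxazole ring. With three neighbours, C3 is no stereocentre. The oxazole ring is drawn the same on both sides.

Counted from the reactant at its lowest located minimum; in this class one molecule passes through the saddle point; all at B3LYP-D3(BJ)/def2-SVP, geometries and harmonic frequencies too, as an ideal gas at 298.15 K and 1 atm. From electronic to Gibbs free energy a barrier adds three changes: zero-point energy, thermal enthalpy, and entropy times minus the temperature. In electronic energy 32.7 kcal/mol, in free energy 31.0 kcal/mol: this reaction's correction comes to -1.7 kcal/mol. Over 208 counted reactions of the class: a median of -1.8 kcal/mol, -2.5 kcal/mol to -1.3 kcal/mol for four in five; here it lies inside that range. For a further reaction of the class: its electronic barrier less 1.8 kcal/mol, margin 0.7 kcal/mol: enough in at least four of five counted reactions. Here: 30.9 kcal/mol with the median correction, 31.0 kcal/mol by the calculation: 0.1 kcal/mol apart, inside the margin.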